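Let us put the step on the board: `c1cc(-c2ccncc2)[n:2][c:7]([N:8]=[N+:1]=[N-:5])c1>>c1cc(-c2ccncc2)[n:2]2[n:5][n:1][n:8][c:7]2c1`. One new bond has to be made, N2-N5, from the ring nitrogen N2 to the terminal azide nitrogen N5. Nothing has to be broken outright: N1-N5, N1-N8 and C7-N8 stay in place on both sides of the arrow, each with a changed bond order. C7 carries N8 and is also bonded to N2, so closing N2-N5 joins the end of the azide chain to the ring atom next to C7. The product therefore carries a new five-membered ring fused to the six-membered ring that held the azide, while the second six-membered ring stays on as a substituent. The step drawn here, read from left to right, is an azide-tetrazole ring closure.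

The saddle point and the minima on both sides come from an optimisation at B3LYP-D3(BJ)/def2-SVP, and every other level we write up here is a single point on those geometries. So what is open? How high is the barrier, what separates the two sides of the arrow in energy, and how far does each number differ from level to level?

Unless something else is named, an energy here is an electronic energy at B3LYP-D3(BJ)/def2-SVP in the gas phase, and a barrier is counted from the reactant at its lowest located minimum. We take the geometry's own level to begin with, and the step carries a barrier of 21.1 kcal/mol in electronic energy above the reactant at its lowest located minimum at B3LYP-D3(BJ)/def2-SVP in the gas phase. Across the arrow we write down a 3.9 kcal/mol reaction energy in electronic energy between the separate, relaxed molecules of the two sides at B3LYP-D3(BJ)/def2-SVP in the gas phase.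

Now we keep that functional and change the basis set. The board now carries a barrier of 20.5 kcal/mol in electronic energy above the reactant at its lowest located minimum at B3LYP-D3(BJ)/def2-TZVP//B3LYP-D3(BJ)/def2-SVP in the gas phase. Beside it goes a 3.5 kcal/mol reaction energy in electronic energy between the separate, relaxed molecules of the two sides at B3LYP-D3(BJ)/def2-TZVP//B3LYP-D3(BJ)/def2-SVP in the gas phase. Going from B3LYP-D3(BJ)/def2-SVP to B3LYP-D3(BJ)/def2-TZVP//B3LYP-D3(BJ)/def2-SVP, in electronic energy in the gas phase, moves the barrier, counted from the reactant at its lowest located minimum, by 0.6 kcal/mol, which counts as about the same.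

Next comes a second functional on the basis set we began with. We write up a barrier of 21.4 kcal/mol in electronic energy above the reactant at its lowest located minimum at PBE0-D3(BJ)/def2-SVP//B3LYP-D3(BJ)/def2-SVP in the gas phase. For the two sides of the arrow the calculation has a -0.3 kcal/mol reaction energy in electronic energy between the separate, relaxed molecules of the two sides at PBE0-D3(BJ)/def2-SVP//B3LYP-D3(BJ)/def2-SVP in the gas phase. Going from B3LYP-D3(BJ)/def2-SVP to PBE0-D3(BJ)/def2-SVP//B3LYP-D3(BJ)/def2-SVP, in electronic energy in the gas phase, moves the barrier, counted from the reactant at its lowest located minimum, by 0.3 kcal/mol, which counts as about the same.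

We then pair that second functional with the other basis set. Here the step carries a barrier of 20.0 kcal/mol in electronic energy above the reactant at its lowest located minimum at PBE0-D3(BJ)/def2-TZVP//B3LYP-D3(BJ)/def2-SVP in the gas phase. Next to it stands a -1.9 kcal/mol reaction energy in electronic energy between the separate, relaxed molecules of the two sides at PBE0-D3(BJ)/def2-TZVP//B3LYP-D3(BJ)/def2-SVP in the gas phase. Going from B3LYP-D3(BJ)/def2-SVP to PBE0-D3(BJ)/def2-TZVP//B3LYP-D3(BJ)/def2-SVP, in electronic energy in the gas phase, lowers the barrier, counted from the reactant at its lowest located minimum, by 1.1 kcal/mol.

One further functional remains, again on the basis set we began with. The board takes a barrier of 22.6 kcal/mol in electronic energy above the reactant at its lowest located minimum at ωB97X-D/def2-SVP//B3LYP-D3(BJ)/def2-SVP in the gas phase. Across the arrow comes a 0.0 kcal/mol reaction energy in electronic energy between the separate, relaxed molecules of the two sides at ωB97X-D/def2-SVP//B3LYP-D3(BJ)/def2-SVP in the gas phase. Going from B3LYP-D3(BJ)/def2-SVP to ωB97X-D/def2-SVP//B3LYP-D3(BJ)/def2-SVP, in electronic energy in the gas phase, raises the barrier, counted from the reactant at its lowest located minimum, by 1.4 kcal/mol.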